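Look first at which groups sit on the reacting atoms in this drawing: `Fc1c(F)c(F)c(/[CH:2]=[CH:3]/[O:7][CH2:8][C:5]#[CH:6])c(F)c1F>>Fc1c(F)c(F)c([C@@H:2]([CH:6]=[C:5]=[CH2:8])[CH:3]=[O:7])c(F)c1F`. C2 carries a pentafluorophenyl ring. C3 carries a hydrogen and the oxygen O7, and O7 leads through the methylene carbon C8 to the alkyne carbons C5 and C6. Now compare a second drawing: `CCOC(=O)/[CH:2]=[CH:3]/[O:7][CH2:8][C:5]#[CH:6]>>CCOC(=O)[C@H:2]([CH:6]=[C:5]=[CH2:8])[CH:3]=[O:7]`. What has been changed? A single group, the ethoxycarbonyl group in place of the ring, and it stands on C2, an atom that gains a bond. Everything else in the reacting chain is drawn alike.

Which bonds have to change? C2-C6 forms and O7-C8 breaks. C3-O7 rises to a double bond, which gives the aldehyde. C2-C3 drops to a single bond. C8-C5 rises to a double bond and C5-C6 drops from a triple to a double bond, on the way to the allene. At the transition state, C2, C3, O7, C8, C5 and C6 form a ring of six atoms.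

What might you guess from the structures alone? The forecaster reasoned that negative charge would gather at C2 at the transition state. It expected any group that stabilises this charge to lower the barrier. The forecaster thought the ester group would spread the charge onto its carbonyl oxygen by direct conjugation. It reasoned that the pentafluorophenyl ring would act mainly by induction, in a more diffuse way. Conjugation in the two reactants was expected to roughly cancel. The forecaster concluded that the ethoxycarbonyl member would have the lower barrier, and it guessed a definite gap between the two.

Energies are given in electronic energy at ωB97M-V/def2-TZVP//B3LYP-D3(BJ)/def2-SVP in the gas phase, unless something else is named, and a barrier is counted from the reactant at its lowest located minimum. Now the barriers themselves. The blind forecast that the ethoxycarbonyl member would have the lower barrier does not hold: the barrier in electronic energy above the reactant at its lowest located minimum at ωB97M-V/def2-TZVP//B3LYP-D3(BJ)/def2-SVP in the gas phase for the ethoxycarbonyl member, 34.7 kcal/mol, is higher than that for the pentafluorophenyl member, 32.7 kcal/mol. How far apart do the two members stand? The barrier in electronic energy above the reactant at its lowest located minimum at ωB97M-V/def2-TZVP//B3LYP-D3(BJ)/def2-SVP in the gas phase of the pentafluorophenyl member lies 2.0 kcal/mol below that of the ethoxycarbonyl member. The blind forecast of 2.5 kcal/mol for the gap by which the ethoxycarbonyl member would lie below the other, both barriers taken in electronic energy above the reactant at its lowest located minimum at ωB97M-V/def2-TZVP//B3LYP-D3(BJ)/def2-SVP in the gas phase, came out 4.5 kcal/mol too large.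

Now turn to the two transition states. By bond order is meant the Wiberg bond order in the IAO basis, at B3LYP-D3(BJ)/def2-SVP. The changed group sits on C2, and the bond to ask about is C2-C6; then comes O7-C8, and then the evenness of the two. The two members are about the same in the mean share of their change in bond order that the two forming and breaking bonds have made, the share of its change in bond order that C2-C6 has made, the share of its change in bond order that O7-C8 has made and the synchronicity, all at the transition state. Where on the path does each transition state stand? The transition state is early in both members.

And where does each step end, once the aldehyde and the allene are in place? The reaction energy in electronic energy between the separate, relaxed molecules of the two sides at ωB97M-V/def2-TZVP//B3LYP-D3(BJ)/def2-SVP in the gas phase for the ethoxycarbonyl member, -15.7 kcal/mol, is higher than that for the pentafluorophenyl member, -19.7 kcal/mol. Finally, set the first pair of barriers beside this pair: the barrier in electronic energy above the reactant at its lowest located minimum at B3LYP-D3(BJ)/def2-SVP in the gas phase for the ethoxycarbonyl member, 30.2 kcal/mol, is higher than that for the pentafluorophenyl member, 28.7 kcal/mol.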